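Let us take this case slowly, and start with what you can read off the two drawings. The first molecule is `Fc1ccc([C:3]#[N+:1][O-:8])cc1`. In it C3 is triply bonded to N1, N1 carries a formal positive charge, and O8, at the end of the chain, carries the formal negative charge. On the other side of C3 sits a benzene ring with a fluorine atom opposite the point of attachment. The second molecule is `C[C:2]#[C:4]Br`, an alkyne with two different ends: C2 bears a methyl group and C4 bears a bromine atom.

Now look at the product, `C[c:2]1[c:3](-c2ccc(F)cc2)[n:1][o:8][c:4]1Br`. What has been made? A ring of five atoms, running through C2, C3, N1, O8 and C4. Two bonds form: C3-C2 is a new bond, and O8-C4 is a new bond. So the methyl-bearing carbon ends up next to the aryl-bearing carbon, and the bromine-bearing carbon ends up attached to oxygen. Inside the old skeletons, C3-N1 and C2-C4 each drop to a double bond as drawn. The reacting atoms form a ring of five atoms at the transition state as well.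

That leaves you with questions which the drawings cannot answer. Where on the path does the transition state lie? How far have the two new bonds come there? How high is the barrier? And does the path pass through any resting place on the way?

Two conventions, so that the numbers mean something to you. On bonding, by bond order is meant the Wiberg bond order in the IAO basis, by charge the IAO charge. On energies, what follows is electronic energy at B3LYP-D3(BJ)/def2-SVP in the gas phase wherever nothing else is named, with each barrier counted from the complex of the two partners.

Start at the top of the profile, and keep your eye on the two gaps that have to close, the one between the carbons and the one between oxygen and carbon. In the calculation, at 26% of the stretch of the path in which the bonds change the electronic energy at B3LYP-D3(BJ)/def2-SVP in the gas phase is 20.0 kcal/mol above the complex of the two partners, with C3-C2 at 2.26 Å (bond order 0.25), O8-C4 at 2.28 Å (0.21). Where is the saddle point itself? Right beside this point: the transition state comes at 24% of the stretch of the path in which the bonds change. And how does that rank? Judged by how far the bond changes have come, the transition state is early. Which of the two new bonds has come further there? The computed bond orders say that C3-C2 and O8-C4 are about equally far along at the transition state.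

How high is the climb, then? The geometry's own level gives a barrier of 20.0 kcal/mol in electronic energy above the complex of the two partners at B3LYP-D3(BJ)/def2-SVP in the gas phase. A second energy evaluation on the same structures yields a barrier of 22.0 kcal/mol in electronic energy above the complex of the two partners at ωB97M-V/def2-TZVP//B3LYP-D3(BJ)/def2-SVP in the gas phase.

Is there a stop between the top and the product? The path runs in one stage.

What remains is the far end of the path. Look once again at the same two contacts, now as members of the finished ring, and at the energy that goes with them: at 100% of the stretch of the path in which the bonds change the electronic energy at B3LYP-D3(BJ)/def2-SVP in the gas phase is 57.2 kcal/mol below the complex of the two partners, with C3-C2 at 1.49 Å (bond order 1.15), O8-C4 at 1.44 Å (1.06).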